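The groups on and next to the reacting atoms can be read straight off the reaction as drawn: `c1ccc([N+:7](=[CH2:2])[O-:1])cc1.NC(=O)[CH:3]=[CH2:8]>>NC(=O)[C@@H:3]1[CH2:2][N:7](c2ccccc2)[O:1][CH2:8]1`. The step drawn here, read from left to right, is a 1,3-dipolar cycloaddition of a nitrone to an alkene.

Take the nitrone, `[CH2:2]=[N+:7]([O-:1])c1ccccc1`, from its nitrogen outward. N7 carries the formal positive charge and has three neighbours: the phenyl ring, O1 and C2. O1 carries the formal negative charge and has N7 as its one neighbour. C2 is a methylene end, with two hydrogens and a double bond to N7. The phenyl ring stands on N7, one atom away from both C2 and O1.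

The alkene, `[CH2:8]=[CH:3]C(N)=O`, has two unlike ends. C8 is a methylene end with two hydrogens. C3 bears one hydrogen and the primary amide group, whose carbonyl carbon is bonded directly to C3. The nitrogen and the oxygen of that amide group take no part in the bonds that change.

C2-C3 forms, pairing the nitrone carbon with the alkene carbon that bears the amide group. O1-C8 forms, pairing the nitrone oxygen with the methylene end of the alkene. In the same step, C2-N7 drops to a single bond and C3-C8 drops to a single bond. N7-O1 is drawn as a single bond on both sides. The saddle point treated here is endo, with the amide carbonyl group s-cis to the C3-C8 double bond, and at this saddle point the reacting atoms form a ring of five.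

New in the product, `NC(=O)[C@H:3]1[CH2:8][O:1][N:7](c2ccccc2)[CH2:2]1`, is a saturated ring of five atoms: one oxygen, one nitrogen and three carbons. N7 keeps its phenyl ring and, like O1, carries no formal charge. C3 is now a stereocentre, bearing the amide group and one hydrogen.

The geometries come from B3LYP-D3(BJ)/def2-SVP; the barriers, electronic energies in the gas phase, count from the complex of the two partners. A complex of the two molecules lies 7.9 kcal/mol below them at B3LYP-D3(BJ)/def2-SVP, and the saddle point 0.4 kcal/mol below them: counted from the separated molecules the barrier would be negative, so the barriers here count from the complex. The depth of the complex is no sharp number here: in a double-zeta basis close partners borrow each other's basis functions, and that lowers both the complex and the transition state by a few kcal/mol against the separated molecules. The barrier of this step: 7.5 kcal/mol at B3LYP-D3(BJ)/def2-SVP; 10.5 kcal/mol at ωB97M-V/def2-TZVP; the move, +3.0 kcal/mol. That move has a median of +2.8 kcal/mol in its class (386 steps computed alike) and runs from +1.4 kcal/mol to +4.1 kcal/mol in eight of ten: this step lies inside that span. The barrier at B3LYP-D3(BJ)/def2-SVP with the class's median added came within 1.4 kcal/mol of the barrier at ωB97M-V/def2-TZVP in eight of ten or more of these steps: allow for as much on a next step of the class. On this step itself 7.5 kcal/mol with the median added gives 10.3 kcal/mol, 0.2 kcal/mol from the 10.5 kcal/mol at ωB97M-V/def2-TZVP: within that allowance; taken as it is, the barrier at B3LYP-D3(BJ)/def2-SVP misses that at ωB97M-V/def2-TZVP by 3.0 kcal/mol; this step is itself among the 386 steps counted.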